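On seeing `FC(F)(F)[C:5](=[CH2:6])/[C:1](F)=[CH:3]\[CH3:9]>>FC(F)(F)/[C:5]([CH3:6])=[C:1](\F)[CH:3]=[CH2:9]` the forecaster thought of one hydrogen sliding along a conjugated five-carbon frame. As drawn, from left to right, this step is a [1,5]-sigmatropic hydrogen shift.

Notes to self, reading the drawing from the methyl end. C9 is the methyl carbon and carries H9. C9 is joined to C3, and C3 is double-bonded to C1, which bears the fluorine. C1 is joined to C5, and C5 bears the trifluoromethyl group and the methylene carbon C6. H9-C9 breaks and H9-C6 forms. C9-C3 rises to a double bond, and so does C1-C5. C3-C1 drops to a single bond, and so does C5-C6.

The forecaster reasoned that the C3-C1 double bond would hold the two ends close enough for H9 to reach C6. It assumed a concerted shift with no charge separation. The forecaster judged the fluorine on C1 and the trifluoromethyl group on C5 to be spectators on the central carbons of the frame. It concluded that neither group should open a cheaper route. The barrier should then stay close to that of the same shift on a plain, unsubstituted frame. The forecaster reasoned that the cost would come from a strong carbon-hydrogen bond being partly broken in a cyclic arrangement. It also expected the loss of methyl rotation and skeletal flexibility to add a little to the free energy barrier.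

For the shape of the saddle point, the forecaster argued that one diene would simply become another. It inferred that there would be little driving force either way. The transition state should then be essentially symmetric, with H9 roughly midway between C9 and C6. The forecaster expected the partial bond to C9 to be marginally shorter than the one to C6. It reasoned that the forming bond would reach toward a slightly less stabilized terminus.

Now the calculation. For everything below, the level is ωB97M-V/def2-TZVP//B3LYP-D3(BJ)/def2-SVP in the gas phase, the energies are given in free energy (harmonic, 1 M) and a barrier is counted from the minimum at the reactant end of the path, unless something else is named. For this step the calculation gives a barrier of 36.6 kcal/mol at ωB97M-V/def2-TZVP//B3LYP-D3(BJ)/def2-SVP in the gas phase, in free energy (harmonic, 1 M), above the minimum at the reactant end of the path. The blind forecast of 36.0 kcal/mol for the barrier in free energy (harmonic, 1 M) above the minimum at the reactant end of the path at ωB97M-V/def2-TZVP//B3LYP-D3(BJ)/def2-SVP in the gas phase was 0.6 kcal/mol too low, which counts as a hit. Next comes a 0.2 kcal/mol reaction energy at ωB97M-V/def2-TZVP//B3LYP-D3(BJ)/def2-SVP in the gas phase, in free energy (harmonic, 1 M), between the minima at the two ends of the path.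

On to the geometry, beginning with the breaking bond: the path starts with H9-C9 at 1.10 Å at the reactant end of the path and reaches H9-C9 at 1.43 Å at the transition state. The forecast of 1.40 Å for H9-C9 was 0.03 Å too short, which counts as a hit. The forming bond ends the path with H9-C6 at 1.10 Å at the product end of the path and passes through H9-C6 at 1.42 Å at the transition state. The forecast of 1.43 Å for H9-C6 was 0.01 Å too long, which counts as a hit. H9-C6 at the transition state, 1.42 Å, and H9-C9, 1.43 Å, are about the same.

Electrons next, and the bond orders are of Wiberg's kind, in the IAO basis and the charges are IAO charges, at B3LYP-D3(BJ)/def2-SVP. Start with the charges, which give 0.14 e on H9 at the reactant end of the path and 0.14 e on H9 at the transition state. The methyl carbon shows -0.39 e on C9 at the reactant end of the path and -0.33 e on C9 at the transition state. The methylene end shows -0.25 e on C6 at the reactant end of the path and -0.33 e on C6 at the transition state.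

The two bonds to the moving hydrogen appear as H9-C6 with a bond order of 0.47 and H9-C9 with a bond order of 0.46. In the carbon frame, one pair of bonds appears as C9-C3 with a bond order of 1.38 and C1-C5 with a bond order of 1.36. The other pair appears as C3-C1 with a bond order of 1.43 and C5-C6 with a bond order of 1.36.

How far has each bond come? H9-C6 has made 49% of its change in bond order, and H9-C9 has made 52% of its change in bond order. The two forming and breaking bonds have made 51% of their change in bond order on average. The saddle point has a synchronicity of 0.97 at the transition state. At the transition state, H9-C9 and H9-C6 are about equally far along. Along the path the bonds change in one stage.

That leaves the position of the saddle point on the path. The blind forecast that the transition state would be central holds: the transition state is central.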